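Take the reaction `[c:9]1([Cl:6])nc2c(nc1N1CCCC1)nc(nc2N1CCCC1)N1CCNCC1.[n-:7]1cccn1>>[Cl-:6].C1CN(c2[c:9](nc3c(nc(nc3N3CCCC3)N3CCNCC3)n2)-[n:7]2nccc2)CC1`, and ask what has to be known about it. The forecaster thought that C9 would be activated by the neighbouring ring nitrogen and by a fused ring that could take up negative charge. It reasoned that the three amino donors would work against this. The forecaster reasoned that the pyrrolidine on the neighbouring carbon would push electron density into the ring. What would the anion bring? The forecaster judged the pyrazolide to be a delocalised, fairly stabilised anion and only a moderate nucleophile. It thought the anion would have to give up its contacts with ring hydrogens or the piperazine amine hydrogen and would have to localise its charge in the ring. The forecaster judged that this cost would fix the barrier. How far would the two bonds have changed at the saddle point? The forecaster reasoned that chloride would be a good leaving group and that the ring would hold no stable addition intermediate. It pictured C9 turning pyramidal at the transition state as chloride began to depart. The forecaster expected the C9-N7 bond to be clearly longer than a normal single bond and expected Cl6-C9 to be stretched beyond its usual aryl length.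

Now the calculation. The change drawn is an attack by an anionic nucleophile at a halogen-bearing aromatic carbon. Both geometries and energies were produced by OrbMol v2, a neural network potential. As for the convention, gas-phase free energy (Grimme's treatment of low modes, 298 K, 1 atm) is meant, counted from the partners' complex.

How high does the barrier lie? The calculation shows a 13.6 kcal/mol barrier. The blind guess of 17.0 kcal/mol for the barrier turned out 3.4 kcal/mol too high. And the step as a whole? It comes with a -31.9 kcal/mol reaction energy between the path's two minima, the products staying together as one complex. The start is one located arrangement of the partners, in one conformer, which need not be the lowest.

Which quantities describe the bonds and the partners? GFN2-xTB yielded the Wiberg bond orders and the charges. Has charge moved between the partners? The substrate has taken up electron density at the transition state, and the pyrazolide has given up electron density at the saddle point.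

Now the new bond, and first its reference. The product has a C9-N7 distance of 1.42 Å at the end of the path. How far apart are these atoms at the transition state? The optimised structure has C9-N7 measuring 1.86 Å at the saddle point, alongside a bond order of 0.46 for C9-N7. The forecast of 1.90 Å for C9-N7 turned out 0.04 Å too long.

The bond that breaks needs a reference of its own. The reactant has Cl6-C9 at 1.75 Å at the path's reactant end. At the transition state the optimised geometry shows a Cl6-C9 separation of 1.83 Å at the saddle point, alongside a bond order of 0.83 for Cl6-C9. The guess of 2.12 Å for Cl6-C9 proved 0.29 Å too long. The potential stands in for ωB97M-V with def2-TZVPD. One shift fitted to DFT on steps of this kind lowered the energy of the saddle point by three tenths of a kcal/mol.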